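`CCC/[C:1](C)=[S+:9]/[O-:2].FC(F)(F)[C:8]#[CH:3]`

Ring to keep in view: at the saddle point the reacting atoms form a ring of five, C1, S9, O2, C8 and C3, and every bond that changes lies in it.

The reaction as drawn: `CCC/[C:1](C)=[S+:9]/[O-:2].FC(F)(F)[C:8]#[CH:3]>>CCC[C@:1]1(C)[S:9][O:2][C:8](C(F)(F)F)=[CH:3]1`.

The step drawn here, read from left to right, is a 1,3-dipolar cycloaddition of a sulfine (a thiocarbonyl oxide) to an alkyne.

Left-hand molecule: C1 carries a propyl chain and a methyl group, has no hydrogen, and is double-bonded to S9. S9 bears a formal plus charge and has one further neighbour, O2, joined by a single line. O2 bears the formal minus charge and sits at the end of the chain. So the three atoms C1, S9 and O2 make a chain with two reacting ends, C1 and O2, and S9 stands between them.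

Other molecule: a small terminal alkyne. C3 and C8 are joined by a triple bond, C3 bears one hydrogen, and C8 bears the trifluoromethyl group. Neither carbon carries a formal charge. The two alkyne carbons are different, so the drawing has to say which end meets which.

It says this: C1 pairs with C3, the carbon with the hydrogen, and O2 pairs with C8, the carbon with the trifluoromethyl group. Two bonds form, C1-C3 and O2-C8. C1-S9 drops to a single bond. C3-C8 drops to a double bond. S9-O2 is a single line in both drawings.

New in the product is a five-membered ring of three carbons, one sulfur and one oxygen, with no formal charges left on S9 or O2. C1 is now a stereocentre bearing the propyl chain, the methyl group, S9 and C3. C3 keeps its hydrogen, and C8 now bears O2 beside the trifluoromethyl group.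

Counted from the separated molecules; in this class two molecules meet at the saddle point; all at B3LYP-D3(BJ)/def2-SVP, geometries and harmonic frequencies too, as ideal gases at 298.15 K and 1 atm each. From electronic to Gibbs free energy a barrier adds three changes: zero-point energy, thermal enthalpy, and entropy times minus the temperature. 12.6 kcal/mol in electronic energy, 26.4 kcal/mol in free energy: a correction of +13.8 kcal/mol. Two molecules become one unit at the saddle point, so free motion turns into vibration: the entropy term alone comes to +13.5 kcal/mol. 615 reactions of the class are counted: their median correction is +13.8 kcal/mol, and four of five run from +12.6 kcal/mol to +15.3 kcal/mol; here it lies inside that range. What to try on a further reaction of the class: add 13.8 kcal/mol, allow a margin of 1.5 kcal/mol; at least four cases in five stayed inside that. Here: 26.4 kcal/mol by the sum, 26.4 kcal/mol by the calculation: 0.0 kcal/mol apart, inside the margin.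

How often such an estimate holds was counted on some computed cases of the class; for further cases it may hold less often.

The def2-SVP basis is too small for the bonds of oxidised sulfur. With the geometries unchanged, a better level, ωB97M-V/def2-TZVP, gives this step an electronic barrier of 22.1 kcal/mol.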